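`[Rh+2:5]<-1<-2<-3<-4(<-[n:3]5c6nc(C)cc(C)c6c([nH]c5-c5cc(C)c(c(C)[cH:6]5)O)=O)([O:1]C(C)=[O:4])<-[c-]5([c]4(C)[c]3([c]1(C)[c]25C)C)C`

Across this step the metal keeps three contacts: the side-on hold on a ring of five carbons, each with its methyl group, then Rh5-N3, then Rh5-O1.

`[Rh+2:5]<-1<-2<-3<-4(<-[n:3]5c6nc(C)cc(C)c6c([nH]c5-c5cc(C)c(c(C)[cH:6]5)O)=O)([O:1]C(C)=[O:4])<-[c-]5([c]4(C)[c]3([c]1(C)[c]25C)C)C>>[Rh+2:5]<-1<-2<-3<-45(<-[c]6(C)[c]1(C)[c]4([c-]3([c]26C)C)C)(<-[n:3]1c2nc(cc(C)c2c([nH]c1-c1[c:6]5c(c(c(C)c1)O)C)=O)C)<-[O:1]=C(C)[OH:4]`

The step is a carbon-hydrogen cleavage at rhodium in which a bound carboxylate takes the hydrogen. The organic partner is a pair of fused six-membered rings. One is a pyridine ring with two methyl groups. The other holds N3, a second ring nitrogen with its hydrogen, and a carbonyl. The carbon between the two nitrogens of that ring carries a phenol ring, and C6 lies next to the linking carbon of the phenol, flanked on its other side by a carbon with a methyl group. The hydroxyl group sits further round that ring, between two methyl-bearing carbons. Structures and energies stem from a neural network potential named OrbMol v2. At the start Rh5 bears pentamethylcyclopentadienyl and acetate. O4 is the free oxygen of the acetate, left unattached to the metal. Opening the carboxylate chelate comes before this step and is not in the barrier. In the drawing Rh5-C6 and H6-O4 form while C6-H6 breaks. The new contact closes a five-membered ring of Rh5, N3, the carbon between the nitrogens, the linking phenol carbon and C6, and the acetate leaves the step as acetic acid, sitting on Rh5 through O1.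

The drawing leaves several things open. How far must C6 travel to reach the metal? How far has the hydrogen gone at the saddle point, and does it cross in a line from C6 to O4? Does the metal loosen its grip on O1 or N3 as the new ring forms? What does the whole move cost?

Take the metal and carbon first. Rh5-C6 passes from 2.77 Å at the start to 2.25 Å at the saddle and to 2.06 Å at the end. Now the hydrogen. At the start C6-H6 is 1.09 Å, at the transition state 1.33 Å, and at the transition state H6-O4 is 1.32 Å, at the end 0.98 Å. The angle C6-H6-O4 measures 165° in the transition state. At the start Rh5-O1 is 2.04 Å, at the saddle point 2.11 Å, at the end 2.17 Å. Rh5-N3 runs from 2.13 Å at the start to 2.12 Å at the saddle and to 2.10 Å at the end. Around the metal, at the saddle point the angle O1-Rh5-C6 comes to 99°, and the angle N3-Rh5-C6 goes from 76° in the transition state to 78° at the end.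

Now the energies. OrbMol v2 imitates ωB97M-V/def2-TZVPD; a small network taught at that level on like steps corrected its electronic energies. The whole is a cation with one charge, treated without a counterion. Gas-phase electronic energy is meant, measured from the first minimum. The step costs an activation barrier of 8.3 kcal/mol. A single initial conformer underlies the barrier. Counted from the start, the final form is 6.9 kcal/mol lower. Acetic acid and the new ring then sit behind a barrier that comes to 15.2 kcal/mol for the way back. Zero-point energy is not part of the electronic energies, and a hydrogen moves in this step.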